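The problem as it is set: take the step `[H]/N=[C:7](\[NH:8][NH:5]N)[C:2](C)(C)C>>C[C:2](C)(C)[N:8]=[C:7]=N.N[NH2:5]`, in which one molecule gives two. How high is the barrier, and which of the two forming bonds, N5-H8 or C2-N8, has come further at the transition state? Energies are given in electronic energy at B3LYP-D3/TZVP in the gas phase, unless something else is named, and a barrier is counted from the reactant as the data set optimised it on its own. The energies are the RGD1 data set's own, at B3LYP-D3/TZVP; the set assigned the saddle point to this reaction with a trained classifier and reports no path followed from it at a DFT level; bond orders and charges are ours, at B3LYP-D3(BJ)/def2-SVP on the data set's geometries.

Begin with the drawn structures. In the reactant `[H]/N=[C:7](\[NH:8][NH:5]N)[C:2](C)(C)C`, C7 carries an imine nitrogen, the tert-butyl carbon C2 and the nitrogen N8. N8 bears H8 and is bonded to N5, which opens a chain of two further nitrogens. In the products, C2 sits on N8, and the two-nitrogen piece has left as `N[NH2:5]` with the former H8 on N5. Five bonds are therefore made or unmade. N5-H8 forms and C2-N8 forms. N8-H8 breaks, C2-C7 breaks, and N8-N5 breaks. What remains is `C[C:2](C)(C)[N:8]=[C:7]=N`, with C7 doubly bonded to nitrogen on both sides.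

What would a chemist say about the height of the barrier, with only these drawings at hand? The forecaster reasoned that this is an alkyl shift from carbon to nitrogen coupled to a hydrogen transfer and to the loss of a poor leaving group. It reasoned that the small rings needed for both shifts should make the step costly. The forecaster thought that a stable cumulated product and a neutral leaving molecule would keep the cost from being extreme. For this step the calculation gives a 64.2 kcal/mol barrier in electronic energy at B3LYP-D3/TZVP in the gas phase (above the reactant as the data set optimised it on its own). On the barrier: the blind forecast of 44.0 kcal/mol for the barrier in electronic energy at B3LYP-D3/TZVP in the gas phase (above the reactant as the data set optimised it on its own) came out 20.2 kcal/mol too low. The two sides of the equation are separated by a reaction energy of -3.1 kcal/mol in electronic energy at B3LYP-D3/TZVP in the gas phase (between the molecules of the two sides, each as the data set optimised it on its own). For the way back the calculation gives a reverse barrier in electronic energy at B3LYP-D3/TZVP in the gas phase (above the separate products, each as the data set optimised it on its own) that comes to 67.3 kcal/mol.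

Next, what does the saddle point look like? The forecaster pictured the tert-butyl carbon bridging between C7 and N8, and it expected the carbon-carbon bond to be strongly stretched but not gone. It expected the hydrogen to sit between the two nitrogens, with the new bond to N5 still long. The geometry of the calculation shows 1.06 Å for N5-H8 and 2.28 Å for C2-N8 and 1.56 Å for N8-H8 and 1.67 Å for C2-C7 and 2.29 Å for N8-N5 at the transition state. On the hydrogen: the forecast of 1.35 Å for N5-H8 came out 0.29 Å too long. On the migrating group: the forecast of 2.10 Å for C2-C7 came out 0.43 Å too long.

Lengths of different kinds of bond are awkward to set side by side, and bond orders do that job. Here by bond order is meant the Wiberg bond order in the IAO basis, by charge the IAO charge, at B3LYP-D3(BJ)/def2-SVP on the data set's geometries. For the hydrogen transfer, N5-H8 stands at 79% of its change in bond order at the transition state, and N8-H8 stands at 81% of its change in bond order. For the leaving group, N8-N5 stands at 64% of its change in bond order. For the shift of the tert-butyl group, C2-C7 stands at 26% of its change in bond order, and C2-N8 stands at 12% of its change in bond order. The bond between N8 and C7 shows a bond order of 1.56 for N8-C7. On the two breaking bonds at the skeleton: N8-N5 is further along than C2-C7 at the transition state. On the two forming bonds that the problem asks about: the bond order of C2-N8 at the transition state, 0.12, is smaller than that of N5-H8, 0.74. Over the whole set, on average the several forming and breaking bonds stand at 53% of their change in bond order at the transition state, and this is a central transition state.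

Answer: a barrier of 64.2 kcal/mol in electronic energy at B3LYP-D3/TZVP in the gas phase (above the reactant as the data set optimised it on its own); N5-H8 further along than C2-N8 at the transition state.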